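`N#Cc1cccc(/[C:5](=[CH:4]/[CH:3]=[CH2:8])[CH:1]=[CH2:9])c1`

What happens to the barrier of this ring closure when the group on C5 is swapped, and what else changes from member to member along with it?

Take the bonds in this drawing of the 3-cyanophenyl member: `N#Cc1cccc(/[C:5](=[CH:4]/[CH:3]=[CH2:8])[CH:1]=[CH2:9])c1>>N#Cc1cccc([C:5]2=[CH:1][CH2:9][CH2:8][CH:3]=[CH:4]2)c1`. C8-C9 forms, and no bond breaks outright. C8-C3 drops to a single bond, C4-C5 drops to a single bond, and C1-C9 drops to a single bond, while C3-C4 rises to a double bond and C5-C1 rises to a double bond. Walk along the open chain and you meet C8, C3, C4, C5, C1 and C9, six carbons joined one to the next, with three double bonds. The two end carbons, C8 and C9, are the atoms that meet. The product, `N#Cc1cccc(C2=CCCC=C2)c1`, holds a six-membered ring with two double bonds. All six members share this one change: the same chain, the same labels, the same new bond.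

What differs is the group on C5, and nothing else. C5 is neither end of C8-C9. It stands inside the chain, joined to C4 and C1. One carbon lies between C5 and C9, and two carbons lie between C5 and C8. The group therefore sits on an inner atom of the chain, and it never touches the two atoms that meet.

The drawn structures sort the six by the atom that is bound to C5. Four members attach through carbon. The 3-cyanophenyl member has a ring carbon there, and the acetyl member, `[CH2:8]=[CH:3]/[CH:4]=[C:5](\[CH:1]=[CH2:9])C(C)=O`, has a carbonyl carbon. Both of these are unsaturated carbons. The dimethoxymethyl member, `[CH2:8]=[CH:3]/[CH:4]=[C:5](\[CH:1]=[CH2:9])C(OC)OC`, has a carbon bearing two oxygens, and the (trimethylsilyl)methyl member, `[CH2:8]=[CH:3]/[CH:4]=[C:5](\[CH:1]=[CH2:9])C[Si](C)(C)C`, has a methylene carbon bearing silicon. Both of these are saturated carbons. The remaining two attach through an element other than carbon: the bromo member, `[CH2:8]=[CH:3]/[CH:4]=[C:5](/Br)[CH:1]=[CH2:9]`, has bromine directly on C5, and the phenoxy member, `C=C/C=C(\C=C)Oc1ccccc1`, has an oxygen that carries a phenyl ring.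

That gives three pairs, and three open questions. How high is the barrier within each pair? How wide is the spread across the six? And which other quantity moves along with it?

The level is ωB97M-V/def2-TZVP//B3LYP-D3(BJ)/def2-SVP in the gas phase, the energies are given in electronic energy and a barrier is counted from the reactant at its lowest located minimum, unless something else is named. Begin with the pair that has an unsaturated carbon on C5: the barrier in electronic energy above the reactant at its lowest located minimum at ωB97M-V/def2-TZVP//B3LYP-D3(BJ)/def2-SVP in the gas phase for the acetyl member, 26.2 kcal/mol, is lower than that for the 3-cyanophenyl member, 29.2 kcal/mol. In the pair with a saturated carbon on C5, the barrier in electronic energy above the reactant at its lowest located minimum at ωB97M-V/def2-TZVP//B3LYP-D3(BJ)/def2-SVP in the gas phase for the dimethoxymethyl member, 28.5 kcal/mol, is lower than that for the (trimethylsilyl)methyl member, 29.9 kcal/mol. For the two groups bound through an element other than carbon, the barrier in electronic energy above the reactant at its lowest located minimum at ωB97M-V/def2-TZVP//B3LYP-D3(BJ)/def2-SVP in the gas phase for the bromo member, 29.8 kcal/mol, and that for the phenoxy member, 30.2 kcal/mol, are about the same. The spread across the six comes to a range of 4.0 kcal/mol between the lowest and the highest value of the barrier in electronic energy above the reactant at its lowest located minimum at ωB97M-V/def2-TZVP//B3LYP-D3(BJ)/def2-SVP in the gas phase in the series.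

Every member ends in a six-membered ring built from the same labelled atoms. The next quantity is the energy between reactant and product, taken pair by pair. With an unsaturated carbon on C5 the calculation arrives at a reaction energy of -21.0 kcal/mol in electronic energy between the reactant and the product, each at its lowest located minimum at ωB97M-V/def2-TZVP//B3LYP-D3(BJ)/def2-SVP in the gas phase for the 3-cyanophenyl member, with a reaction energy of -24.9 kcal/mol in electronic energy between the reactant and the product, each at its lowest located minimum at ωB97M-V/def2-TZVP//B3LYP-D3(BJ)/def2-SVP in the gas phase for the acetyl member beside it. The saturated carbons bring a reaction energy of -22.9 kcal/mol in electronic energy between the reactant and the product, each at its lowest located minimum at ωB97M-V/def2-TZVP//B3LYP-D3(BJ)/def2-SVP in the gas phase for the dimethoxymethyl member and a reaction energy of -20.2 kcal/mol in electronic energy between the reactant and the product, each at its lowest located minimum at ωB97M-V/def2-TZVP//B3LYP-D3(BJ)/def2-SVP in the gas phase for the (trimethylsilyl)methyl member. Bromine and oxygen on C5 come with a reaction energy of -20.2 kcal/mol in electronic energy between the reactant and the product, each at its lowest located minimum at ωB97M-V/def2-TZVP//B3LYP-D3(BJ)/def2-SVP in the gas phase for the bromo member and a reaction energy of -19.7 kcal/mol in electronic energy between the reactant and the product, each at its lowest located minimum at ωB97M-V/def2-TZVP//B3LYP-D3(BJ)/def2-SVP in the gas phase for the phenoxy member.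

Does the reaction energy go along with the barrier here?

Among the six members, in every pair that differs in both, the lower barrier in electronic energy above the reactant at its lowest located minimum at ωB97M-V/def2-TZVP//B3LYP-D3(BJ)/def2-SVP in the gas phase goes with the lower reaction energy between the reactant and the product, each at its lowest located minimum.

Next comes the transition state itself. Bond orders are Wiberg bond orders in the IAO basis and charges are IAO charges, at B3LYP-D3(BJ)/def2-SVP. How far along the path does it stand in each member? The transition state is central in all six members.

The two carbons that meet remain to be read, one member from each pair. What charge do C8 and C9 carry there? With the acetyl group on C5 the structure has a charge of -0.26 e on C8 at the transition state of the acetyl member and a charge of -0.27 e on C9. The (trimethylsilyl)methyl group gives a charge of -0.28 e on C8 at the transition state of the (trimethylsilyl)methyl member and a charge of -0.27 e on C9. The phenoxy group comes with a charge of -0.28 e on C8 at the transition state of the phenoxy member and a charge of -0.26 e on C9.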